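What happens to this amide when it splits into two molecules, and how high is the barrier of that step?

Start with what is drawn: `C[NH:8][C:2](=O)[CH2:9]O>>C[N:8]=[C:2]=O.O[CH3:9]`. N8 carries a methyl group and the hydrogen H8, and it is bonded to the carbonyl carbon C2. C2 bears the carbonyl oxygen, and on its other side it is bonded to C9, a methylene carbon that carries a hydroxyl group.

The class of this step gathers steps that start from one molecule, drawn from two public data sets and recomputed at one level, in each of which, as here, a carbon-hydrogen bond forms, a carbon-carbon bond breaks, a hydrogen-nitrogen bond breaks and a carbon-nitrogen single bond becomes a double bond. In the steps of one class the same bonds change and the same ones share an atom; the members have at most 9 non-hydrogen atoms.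

The reactant, a secondary amide, is one molecule, and it gives two. In this step the hydrogen H8 is handed from nitrogen to carbon: N8-H8 breaks and C9-H8 forms. C2-C9 also breaks, which parts C9 and its hydroxyl group from the carbonyl carbon. The reacting atoms H8, N8, C2 and C9 form a ring of four atoms at the saddle point. N8-C2 rises to a double bond, and C2 now bears two double bonds, one to N8 and one to the oxygen: the new molecule is methyl isocyanate, `C[N:8]=[C:2]=O`. C9 bears the former H8 where C2 stood, which makes it the carbon of methanol, `CO`.

Measured from the minimum at the reactant end of the path, the two barriers share one level, B3LYP-D3(BJ)/def2-SVP in the gas phase, which also gave geometries and harmonic frequencies; in this class one molecule passes through the saddle point. Zero-point energy is what a molecule's vibrations keep at absolute zero; a barrier takes in its change from starting point to saddle point. This step's barrier is 90.8 kcal/mol in electronic energy and 84.9 kcal/mol with zero-point energy: a correction of -5.9 kcal/mol. Among 163 steps of this class the correction runs from -6.6 kcal/mol to -3.5 kcal/mol in four cases of five, with -5.1 kcal/mol as its median; the step told here lies inside that range. On a further step of the class take 5.1 kcal/mol off the electronic barrier and keep a margin of 1.6 kcal/mol: that held in at least four of five counted steps. On this step the rule predicts 85.7 kcal/mol, the calculation finds 84.9 kcal/mol, 0.8 kcal/mol away, inside the margin.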